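Bonds to make and break, read off the drawing: `C=C/[CH:4]=[N+:6](/C)[O-:3].C[C:7]([N+](=O)[O-])=[CH2:8]>>C=C[C@H:4]1[N:6](C)[O:3][C@@:7](C)([N+](=O)[O-])[CH2:8]1`. As drawn, from left to right, this step is a 1,3-dipolar cycloaddition of a nitrone to an alkene. Two bonds form, C4-C8 and O3-C7. Nothing breaks outright. C4-N6 drops to a single bond, and C8-C7 drops to a single bond. On the left, the nitrone has C4 doubly bonded to N6; C4 carries one hydrogen and a vinyl group, N6 carries a methyl group and the formal positive charge, and O3 carries the formal negative charge. The alkene partner has its double bond between C7 and C8: C8 is a methylene end, and C7 carries a methyl group and a nitro group. O3 therefore ends up on the carbon with the nitro group, and C4 on the methylene end. The product is a five-membered ring running C4, N6, O3, C7, C8 and back to C4. N6 and O3 have no formal charge there, and C4 and C7 are both drawn as stereocentres with a defined configuration. The barriers told here are electronic energies, all at B3LYP-D3(BJ)/def2-SVP; each barrier stands above the separated molecules; a solvent model enters by single points alone, on the geometries optimised in the gas phase. This step's numbers are for its exo transition state. In a conductor-like polarizable continuum model of acetonitrile this step's barrier is 9.3 kcal/mol; in the SMD (solvation model based on density) continuum model of acetonitrile it is 8.6 kcal/mol: the change of model shifts the barrier by -0.7 kcal/mol. Taking the 513 counted steps of the class together, a median shift of -0.6 kcal/mol is found, and a span of -1.0 kcal/mol to -0.1 kcal/mol for eight of ten; this step belongs to those counted and lies within that span. Turning to a further step of this class, to get the barrier in the SMD model of acetonitrile, take 0.6 kcal/mol off the one in the conductor-like model of acetonitrile; the margin on that is 0.5 kcal/mol, the span's greatest distance from the median; the margin speaks of the shift alone and leaves open whether either model is right; at 0.5 kcal/mol the margin is over half of the median's 0.6 kcal/mol: the rule says which way the barrier shifts rather than how far. Taking this step as the case, 9.3 kcal/mol less 0.6 kcal/mol is 8.7 kcal/mol, beside 8.6 kcal/mol computed in the SMD model of acetonitrile, a distance of 0.1 kcal/mol, inside the margin; with nothing taken off the gap would be 0.7 kcal/mol.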